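`CC(C)(C)[C@@H:3]1[CH:6]=[CH:8][CH2:7][C:4](=O)[O:9]1>>CC(C)(C)/[CH:3]=[CH:6]\[CH:8]=[CH2:7].O=[C:4]=[O:9]`

`O=[C:4]1[CH2:7][CH:8]=[CH:6][C@H:3](c2ccc(C(F)(F)F)cc2)[O:9]1>>O=[C:4]=[O:9].FC(F)(F)c1ccc(/[CH:3]=[CH:6]\[CH:8]=[CH2:7])cc1`

The two reactions drawn here belong to one class: read from left to right, each is a retro-hetero-Diels-Alder loss of carbon dioxide from a 3,6-dihydro-2-pyranone to a diene.

What stays the same in both reactions is the ring and everything that happens to it. Each starting molecule is a six-membered cyclic ester with one oxygen in the ring and one carbon-carbon double bond. Going round the ring from the ring oxygen O9, C4 is the carbonyl carbon, C7 is a methylene carbon, C8 and C6 are the two alkene carbons, and C3 carries one hydrogen and the substituent and closes back to O9. Two bonds break: C7-C4 and C3-O9. In the same step, C7-C8 rises to a double bond, C6-C3 rises to a double bond, O9-C4 rises to a double bond, and C8-C6 drops to a single bond.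

One group is changed. The tert-butyl member has a tert-butyl group on C3, a carbon bearing three methyl groups. The 4-(trifluoromethyl)phenyl member has a benzene ring on C3, with a trifluoromethyl group on the ring carbon opposite the point of attachment. In both members the group sits directly on a reacting atom: C3 is the carbon that gives up its bond to O9 and takes on the double bond to C6. The products are carbon dioxide, made up of C4, O9 and the carbonyl oxygen, and an open-chain diene running C3, C6, C8, C7, with the group on C3 and C7 as the methylene end.

A gap is called only where it is larger than 1.0 kcal/mol; the geometries come from B3LYP-D3(BJ)/def2-SVP for both levels; the two barriers have one kind of zero: the reactant at its lowest located minimum; the numbers compared are electronic energies in the gas phase.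

For the tert-butyl member the barrier at B3LYP-D3(BJ)/def2-SVP is 48.3 kcal/mol, for the 4-(trifluoromethyl)phenyl member it is 38.0 kcal/mol: the 4-(trifluoromethyl)phenyl member has the lower one, by 10.3 kcal/mol.

At B3LYP-D3(BJ)/def2-TZVP, the tert-butyl member has a barrier of 45.1 kcal/mol and the 4-(trifluoromethyl)phenyl member one of 35.0 kcal/mol; the gap is 10.1 kcal/mol, and the lower barrier is the 4-(trifluoromethyl)phenyl member's.

Between B3LYP-D3(BJ)/def2-SVP and B3LYP-D3(BJ)/def2-TZVP the two barriers move by -3.2 kcal/mol (the tert-butyl member) and -3.0 kcal/mol (the 4-(trifluoromethyl)phenyl member); taken as the 4-(trifluoromethyl)phenyl member's barrier less the tert-butyl member's, the gap is -10.3 kcal/mol at B3LYP-D3(BJ)/def2-SVP and -10.1 kcal/mol at B3LYP-D3(BJ)/def2-TZVP, a move of 0.2 kcal/mol.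

Among 387 counted pairs that 306 reactions of the class form, a single barrier moves by a median of 3.0 kcal/mol, the gap of a pair by a median of 0.4 kcal/mol, signs left aside; eight of ten gaps keep within 0.8 kcal/mol; 267 of the pairs have a gap that is called at B3LYP-D3(BJ)/def2-SVP: at B3LYP-D3(BJ)/def2-TZVP the order is kept in 244 of these, turned round in none and too close to call in 23; this pair is one of those counted.

As for a further pair of this class, the estimate of the gap at B3LYP-D3(BJ)/def2-TZVP is the gap at B3LYP-D3(BJ)/def2-SVP, to within 0.8 kcal/mol in eight cases of ten; the barriers themselves move at least twice as far: 3.0 kcal/mol in the median against 0.4 kcal/mol; how true either level is lies outside these numbers.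

With 0.2 kcal/mol, the move of this pair's gap lies within the 0.8 kcal/mol that eight of ten keep; the order of the two holds, with the 4-(trifluoromethyl)phenyl member the lower at B3LYP-D3(BJ)/def2-SVP as at B3LYP-D3(BJ)/def2-TZVP.

How often such an estimate holds was counted on some computed cases of the class; for further cases it may hold less often.

B3LYP-D3(BJ)/def2-TZVP puts the barriers too low: on the same geometries ωB97M-V/def2-TZVP gives 55.4 kcal/mol for the tert-butyl member and 45.9 kcal/mol for the 4-(trifluoromethyl)phenyl member.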